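The forecaster had the drawn structures to look at, the list of bonds that change, the level and the medium, and it had no number from the calculation. Partner A is `O=[C:7]=[CH:5]F`, which bears C5 and C7, and partner B is `CCC[CH:2]=[O:4]`, which bears C2 and O4. The product as drawn holds a four-membered ring. Two bonds form to close it, C5-C2 and C7-O4, and C5-C7 and C2-O4 each drop to a single bond. The fluorine stays on C5 and the propyl chain stays on C2. C7 keeps its carbonyl oxygen outside the ring. C5 and C2 each carry one hydrogen as well, and none of the remaining bonds of either molecule stands on the list of changes.

The forecaster reasoned that O4 would attack C7 first. It expected C7-O4 to be fairly short at the transition state, and it expected C5-C2 to stay long. The forecaster thought that the fluorine on C5 would help the attack at C7. It also thought that the same fluorine would make C5 a poorer partner for C2. The forecaster argued that the propyl chain on C2 would make O4 slightly more willing to attack. The forecaster assumed that an uncatalysed reaction would be hard going in the gas phase. It reasoned that bringing two molecules together would add a further free-energy penalty from entropy. On the shape, the forecaster pictured partner A as substantially bent at the transition state. It judged that one bond nearly made and the other just starting would put the transition state in the centre, between reactants and product.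

Now to the calculated structure. The saddle point carries a single imaginary frequency of 363i cm-1, and along the path the bonds change in one stage. Start with the carbon-carbon contact, where the optimised structure has C5-C2 at 2.37 Å at the transition state. The forecast of 2.25 Å for C5-C2 is 0.12 Å shorter than the calculated value and counts as a hit. For the carbon-oxygen contact the same structure has C7-O4 at 1.85 Å. The forecast of 1.75 Å for C7-O4 is 0.10 Å shorter than the calculated value and counts as a hit. The finished ring has C5-C2 at 1.54 Å at the product end of the path and C7-O4 at 1.37 Å. Look next at what the atoms do in the saddle point's motion: of the stretching of the two forming bonds in the imaginary mode, C5-C2 makes up 24%, and of the stretching of the two forming bonds in the imaginary mode, C7-O4 makes up 76%.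

What does reaching that shape cost? Unless something else is named, an energy here is a free energy (low modes after Grimme, 1 atm) at ωB97M-V/def2-TZVP on geometries from B3LYP-D3(BJ)/def2-SVP in the gas phase, and a barrier is counted from the separated molecules. The 15.9 kcal/mol of electronic energy to distort partner A, the 5.9 kcal/mol of electronic energy to distort partner B and the electronic interaction energy of -13.0 kcal/mol between them add up to the barrier of 8.8 kcal/mol in electronic energy above the separated molecules at B3LYP-D3(BJ)/def2-SVP in the gas phase. The last figure for the climb is a barrier in free energy (low modes after Grimme, 1 atm) above the separated molecules at ωB97M-V/def2-TZVP//B3LYP-D3(BJ)/def2-SVP in the gas phase that comes to 26.7 kcal/mol. The blind forecast of 32.0 kcal/mol for the barrier in free energy (low modes after Grimme, 1 atm) above the separated molecules at ωB97M-V/def2-TZVP//B3LYP-D3(BJ)/def2-SVP in the gas phase lies 5.3 kcal/mol over the calculated value. Over the whole step, the calculation has a reaction energy of -26.9 kcal/mol in free energy (low modes after Grimme, 1 atm) between the separate, relaxed molecules of the two sides at ωB97M-V/def2-TZVP//B3LYP-D3(BJ)/def2-SVP in the gas phase.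

Now the electrons and the bonds. By bond order is meant the Wiberg bond order in the IAO basis, by charge the IAO charge, at B3LYP-D3(BJ)/def2-SVP. Partner A brings the HOMO of partner A at -6.6 eV at B3LYP-D3(BJ)/def2-SVP and the LUMO of partner A at -2.3 eV at B3LYP-D3(BJ)/def2-SVP. Partner B brings the HOMO of partner B at -6.9 eV at B3LYP-D3(BJ)/def2-SVP and the LUMO of partner B at -0.7 eV at B3LYP-D3(BJ)/def2-SVP. The gap from the HOMO of partner B to the LUMO of partner A at B3LYP-D3(BJ)/def2-SVP, 4.7 eV, is smaller than the gap from the HOMO of partner A to the LUMO of partner B at B3LYP-D3(BJ)/def2-SVP, 5.9 eV. Between the two partners, partner B has given up 0.03 e of charge at the transition state, and partner A has taken up 0.03 e of charge at the transition state.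

On the bonds themselves, the structure shows C5-C2 with a bond order of 0.23 at the transition state next to C7-O4 with a bond order of 0.38. The other two changing bonds show C5-C7 with a bond order of 1.39 and C2-O4 with a bond order of 1.47. Counted along the whole path, C5-C2 has made 24% of its change in bond order, and C7-O4 has made 34% of its change in bond order. The two forming bonds have made 29% of their change in bond order on average, and the structure has a synchronicity of 0.83 at the transition state. The blind forecast that the transition state would be central does not hold: this is an early transition state.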